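`C[N+:6]([C-:2](c1ccco1)[CH:5]=[CH2:1])=[CH2:8]`

A methyl group on N6 and a furan ring on C2 stand next to the reacting atoms of `C[N+:6]([C-:2](c1ccco1)[CH:5]=[CH2:1])=[CH2:8]>>C[N:6]1[C:2](c2ccco2)=[CH:5][CH2:1][CH2:8]1`. The step drawn here, read from left to right, is a 1,5-electrocyclisation of a C-vinyl azomethine ylide. In the reactant, five atoms form an open chain that runs from the methylene end C8 through N6, C2 and C5 to the methylene end C1. N6 carries the formal positive charge. It is doubly bonded to C8 and singly bonded to C2, and its remaining substituent is the methyl group. C2 carries the formal negative charge and has three neighbours: N6, C5 and the furan ring, which is attached through the ring carbon next to the furan oxygen. C5 bears one hydrogen and is doubly bonded to C1. C1 and C8 each bear two hydrogens, and these two chain ends are unbonded in the reactant. The furan ring has four carbons and one oxygen, and none of its bonds stands among those that change. The methyl group on N6 likewise keeps its bond. One new bond forms, C8-C1, and it joins the two methylene ends. N6-C8 drops to a single bond, C5-C1 drops to a single bond, and C2-C5 rises to a double bond. No hydrogen changes its place. The product `C[N:6]1[CH2:8][CH2:1][CH:5]=[C:2]1c1ccco1` is neutral and contains a new five-membered ring made up of N6, C2, C5, C1 and C8. Its ring nitrogen bears the methyl group, and the doubly bonded ring carbon C2 bears the furan ring. Barriers from the reactant at its lowest located minimum, in electronic energy, in the gas phase, on geometries optimised at B3LYP-D3(BJ)/def2-SVP. +0.3 kcal/mol: by so much this step's barrier moves from B3LYP-D3(BJ)/def2-SVP, 11.8 kcal/mol, to B3LYP-D3(BJ)/def2-TZVP, 12.1 kcal/mol. For that change the class's median is +0.5 kcal/mol over 49 steps computed alike; eight of ten lie between +0.3 kcal/mol and +1.0 kcal/mol; this step lies at the lower edge of that span. Between B3LYP-D3(BJ)/def2-SVP and B3LYP-D3(BJ)/def2-TZVP the class's median move is small, +0.5 kcal/mol: on a next step of this class computed alike it is the allowance that counts: 0.5 kcal/mol around the barrier at B3LYP-D3(BJ)/def2-SVP with the median added, as in eight of ten or more of these steps. On this step itself 11.8 kcal/mol with the median added gives 12.3 kcal/mol, 0.2 kcal/mol from the 12.1 kcal/mol at B3LYP-D3(BJ)/def2-TZVP: within that allowance; without the median added the miss is 0.3 kcal/mol; this step is itself among the 49 steps counted.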